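I start with what is drawn. One molecule is `CC(=O)/[CH:4]=[N+:8](/C)[O-:2]`. C4 carries one hydrogen and an acetyl group, and the carbonyl carbon of that group is bonded straight to C4. C4 is doubly bonded to N8. N8 carries a methyl group and O2, with the positive charge on N8 and the negative charge on O2. The other molecule is `CC(=O)OCC[C:6]#[CH:1]`. C1 is the terminal alkyne carbon and holds a hydrogen. C6 is the internal alkyne carbon and holds the chain. That chain has two methylene groups and ends in an ester group.

I see two reacting ends on each molecule: C4 and O2 on the nitrone, C1 and C6 on the alkyne. That gives two ways to join them. Which alkyne carbon meets C4? That question is the whole fork.

I write down the substituted carbon at carbon path: `CC(=O)/[CH:4]=[N+:8](/C)[O-:2].CC(=O)OCC[C:6]#[CH:1]>>CC(=O)OCC[C:6]1=[CH:1][O:2][N:8](C)[C@H:4]1C(C)=O`. Here C4-C6 forms and O2-C1 forms. C6 ends up bonded to C4, so the chain and the acetyl group stand on neighbouring ring atoms.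

I write down the substituted carbon at oxygen path: `CC(=O)/[CH:4]=[N+:8](/C)[O-:2].CC(=O)OCC[C:6]#[CH:1]>>CC(=O)OCC[C:6]1=[CH:1][C@H:4](C(C)=O)[N:8](C)[O:2]1`. Here C4-C1 forms and O2-C6 forms. C1 and its hydrogen end up on C4, and the chain stands on the ring carbon bonded to O2.

On both paths C4-N8 drops to a single bond, and the triple bond ends as a ring double bond. Each product is a five-membered ring.

What should decide between the two? The forecaster reasoned that the acetyl group would make the nitrone electron-poor, with its empty orbital concentrated on C4. It reasoned that the alkyne would behave as an ordinary alkyl-substituted one, with its filled orbital weighted toward C1. The chain on C6 was expected to encumber that carbon. The forecaster expected the substituted carbon at carbon path to force C4 and C6 into close contact. It expected that path to pair C4 with the alkyne carbon carrying the smaller orbital share. The substituted carbon at oxygen path should pair C4 with the unencumbered C1 and its larger orbital share. The forecaster expected that the substituted carbon at oxygen path would have the lower barrier.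

Now the barriers. Unless something else is named, an energy here is an electronic energy at ωB97M-V/def2-TZVP on geometries from B3LYP-D3(BJ)/def2-SVP in the gas phase and a barrier is counted from the separated molecules. The blind forecast that the substituted carbon at oxygen path would have the lower barrier does not hold: the barrier in electronic energy above the separated molecules at ωB97M-V/def2-TZVP//B3LYP-D3(BJ)/def2-SVP in the gas phase on the substituted carbon at carbon path, 9.7 kcal/mol, and that on the substituted carbon at oxygen path, 9.2 kcal/mol, are about the same.

I move on to the saddle points. Bond orders are Wiberg bond orders in the IAO basis and charges are IAO charges, at B3LYP-D3(BJ)/def2-SVP. The transition state is early in both paths. The reacting atoms form a ring of five atoms at both transition states, and the acetyl group is s-trans at both.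

I take the substituted carbon at carbon path. The optimised structure has C4-C6 at 2.27 Å and O2-C1 at 1.99 Å at the transition state of the substituted carbon at carbon path. At the transition state of the substituted carbon at carbon path, O2-C1 and C4-C6 are about equally far along.

I turn to the substituted carbon at oxygen path. Its saddle point has C4-C1 at 2.14 Å and O2-C6 at 2.09 Å at the transition state of the substituted carbon at oxygen path.

Now I commit on the gap. The barrier in electronic energy above the separated molecules at ωB97M-V/def2-TZVP//B3LYP-D3(BJ)/def2-SVP in the gas phase of the substituted carbon at oxygen path and that of the substituted carbon at carbon path lie 0.5 kcal/mol apart, which counts as about the same. The substituted carbon at oxygen path and the substituted carbon at carbon path lie too close to name a winner.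

Next I go through the charges on the reacting atoms, one atom at a time. I start at the nitrone carbon. The charge on C4 at the transition state of the substituted carbon at carbon path, -0.09 e, and that at the transition state of the substituted carbon at oxygen path, -0.08 e, are about the same. Then I take the nitrone oxygen. The charge on O2 at the transition state of the substituted carbon at carbon path, -0.40 e, is more positive than that at the transition state of the substituted carbon at oxygen path, -0.43 e.

The alkyne carbons swap partners between the paths, so I read them path by path. One saddle point has C6 with a charge of -0.09 e at the transition state of the substituted carbon at carbon path and C1 with a charge of -0.15 e. The other has C6 with a charge of 0.03 e at the transition state of the substituted carbon at oxygen path and C1 with a charge of -0.26 e.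

I still need the far end of each path, the two ring products. The reaction energy in electronic energy between the separate, relaxed molecules of the two sides at ωB97M-V/def2-TZVP//B3LYP-D3(BJ)/def2-SVP in the gas phase on the substituted carbon at carbon path, -52.0 kcal/mol, and that on the substituted carbon at oxygen path, -52.7 kcal/mol, are about the same.

One more comparison of barriers remains. The barrier in electronic energy above the separated molecules at B3LYP-D3(BJ)/def2-SVP in the gas phase on the substituted carbon at carbon path, 4.0 kcal/mol, and that on the substituted carbon at oxygen path, 4.2 kcal/mol, are about the same.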